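`C/[C:4]([CH3:9])=[C:8](\c1ncco1)[CH:5]=[O:6]`

The bond H9-O6 has to be made and the bond H9-C9 has to be broken in `C/[C:4]([CH3:9])=[C:8](\c1ncco1)[CH:5]=[O:6]>>C[C:4](=[CH2:9])/[C:8](c1ncco1)=[CH:5]\[OH:6]`. C9 is a methyl carbon on C4, and C4 is double-bonded to C8. C8 carries a five-membered ring with one nitrogen and one oxygen, and also C5, the carbon of the aldehyde group, whose oxygen is O6. H9 has to pass from C9 to O6, and the drawn bonds between these two atoms change along the chain: C9-C4 rises to a double bond, C4-C8 drops to a single bond, C8-C5 rises to a double bond and C5-O6 drops to a single bond. As drawn, from left to right, this step is a [1,5] sigmatropic shift of hydrogen from a methyl group, cis to the carbonyl group, to the oxygen of an enone or enal, giving a dienol.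

The saddle point and the minima on both sides were optimised at B3LYP-D3(BJ)/def2-SVP, and every other level here is a single point on those structures. How high is the barrier at each of these levels? How far apart do the numbers lie from one level to another? And which reaction energy goes with each? Barriers are counted from the reactant at its lowest located minimum; unless something else is named they are given in electronic energy, in the gas phase, at B3LYP-D3(BJ)/def2-SVP.

The first single point keeps the basis set and takes another functional: set against B3LYP-D3(BJ)/def2-SVP, PBE0-D3(BJ)/def2-SVP//B3LYP-D3(BJ)/def2-SVP lowers the barrier, counted from the reactant at its lowest located minimum, by 1.7 kcal/mol, both in electronic energy in the gas phase. The next one keeps that functional and takes another basis set: set against B3LYP-D3(BJ)/def2-SVP, PBE0-D3(BJ)/def2-TZVP//B3LYP-D3(BJ)/def2-SVP lowers the barrier, counted from the reactant at its lowest located minimum, by 1.4 kcal/mol, both in electronic energy in the gas phase. A third functional on that same basis set completes the series: set against B3LYP-D3(BJ)/def2-SVP, ωB97X-D/def2-TZVP//B3LYP-D3(BJ)/def2-SVP raises the barrier, counted from the reactant at its lowest located minimum, by 2.5 kcal/mol, both in electronic energy in the gas phase. The heights themselves come next: keeping the structures of the saddle point and of the minima on both sides as B3LYP-D3(BJ)/def2-SVP gave them, the barrier in electronic energy above the reactant at its lowest located minimum in the gas phase is 23.8 kcal/mol at B3LYP-D3(BJ)/def2-SVP, 22.1 kcal/mol at PBE0-D3(BJ)/def2-SVP, 22.4 kcal/mol at PBE0-D3(BJ)/def2-TZVP and 26.3 kcal/mol at ωB97X-D/def2-TZVP.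

Between `CC(C)=C(C=O)c1ncco1` and the dienol `C=C(C)/C(=C\O)c1ncco1`, the calculation places a reaction energy of 6.9 kcal/mol in electronic energy between the separate, relaxed molecules of the two sides at B3LYP-D3(BJ)/def2-SVP in the gas phase. The first single point carries a reaction energy of 6.3 kcal/mol in electronic energy between the separate, relaxed molecules of the two sides at PBE0-D3(BJ)/def2-SVP//B3LYP-D3(BJ)/def2-SVP in the gas phase, and the next one a reaction energy of 4.8 kcal/mol in electronic energy between the separate, relaxed molecules of the two sides at PBE0-D3(BJ)/def2-TZVP//B3LYP-D3(BJ)/def2-SVP in the gas phase. The series closes with a reaction energy of 5.7 kcal/mol in electronic energy between the separate, relaxed molecules of the two sides at ωB97X-D/def2-TZVP//B3LYP-D3(BJ)/def2-SVP in the gas phase.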